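`C[N:3](CN)[CH2:4][NH2:6]`

Two bonds have to go and one has to be made. C4-N3 breaks, C4-H4 breaks, and N3-H4 forms. The starting material is `C[N:3](CN)[CH2:4][NH2:6]`, a tertiary amine whose nitrogen N3 carries a methyl group and two aminomethyl arms. One of these arms is the carbon C4, which holds the hydrogen H4 and the amino nitrogen N6. In the step written as `C[N:3](CN)[CH2:4][NH2:6]>>[NH2+:6]=[CH-:4].C[NH:3]CN`, H4 leaves C4 and ends on the neighbouring N3, while C4 lets go of N3. What remains of the arm is the two-atom fragment `[CH-:4]=[NH2+:6]`, drawn with a negative charge on C4 and a positive charge on N6. The other product is the secondary amine `C[NH:3]CN`, which now carries the former H4 on N3.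

At the saddle point the reacting atoms N3, C4 and H4 form a ring of three atoms. A hydrogen hopping between two directly bonded atoms, and a product drawn with separated charges: how high is the climb, and how much energy does the step cost overall? And how does the answer move when the same structures are handed to another level? A word on conventions comes before any energy: what follows is electronic energy at B3LYP-D3(BJ)/def2-SVP in the gas phase wherever nothing else is named, with each barrier counted from the minimum at the reactant end of the path.

For the climb itself, the calculation gives the following comparison: keeping the structures of the saddle point and of the minima on both sides as B3LYP-D3(BJ)/def2-SVP gave them, the barrier in electronic energy above the minimum at the reactant end of the path in the gas phase is 65.7 kcal/mol at B3LYP-D3(BJ)/def2-SVP, 73.3 kcal/mol at M06-2X/def2-TZVP and 72.1 kcal/mol at ωB97M-V/def2-TZVP.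

Next come the two ends of the path. For the geometry's own level the calculation gives a reaction energy of 47.2 kcal/mol in electronic energy between the minima at the two ends of the path at B3LYP-D3(BJ)/def2-SVP in the gas phase. The second level in the series gives a reaction energy of 49.7 kcal/mol in electronic energy between the minima at the two ends of the path at M06-2X/def2-TZVP//B3LYP-D3(BJ)/def2-SVP in the gas phase. The third gives a reaction energy of 47.3 kcal/mol in electronic energy between the minima at the two ends of the path at ωB97M-V/def2-TZVP//B3LYP-D3(BJ)/def2-SVP in the gas phase.

Now the shifts of the barrier, taken in the same order of levels. According to the calculation, going from B3LYP-D3(BJ)/def2-SVP to M06-2X/def2-TZVP//B3LYP-D3(BJ)/def2-SVP, in electronic energy in the gas phase, raises the barrier, counted from the minimum at the reactant end of the path, by 7.6 kcal/mol. For the remaining level, going from B3LYP-D3(BJ)/def2-SVP to ωB97M-V/def2-TZVP//B3LYP-D3(BJ)/def2-SVP, in electronic energy in the gas phase, raises the barrier, counted from the minimum at the reactant end of the path, by 6.4 kcal/mol.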